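`Br/[CH:2]=[CH:7]/[CH:9]=[CH2:5].C[C:4]#[C:8]C#N`

The bonds to be made are C5-C8 and C2-C4, the two new links of `Br/[CH:2]=[CH:7]/[CH:9]=[CH2:5].C[C:4]#[C:8]C#N>>C[C:4]1=[C:8](C#N)[CH2:5][CH:9]=[CH:7][C@@H:2]1Br`. As drawn, from left to right, this step is a Diels-Alder reaction with an alkyne as the dienophile. The diene `[CH2:5]=[CH:9]/[CH:7]=[CH:2]/Br` is a chain of four carbon atoms. Its end carbon C2 bears a bromine atom and a hydrogen and is doubly bonded to C7; the inner carbons C7 and C9 are joined by a single bond, and the other end, C5, is a methylene end doubly bonded to C9. The alkyne `C[C:4]#[C:8]C#N` has its triple bond between C4, which bears a methyl group, and C8, which bears a cyano group. The labels pair the methylene end C5 with the cyano-bearing C8, and the bromine-bearing C2 with the methyl-bearing C4. No bond has to break outright: C7-C2 and C5-C9 each drop to a single bond, C9-C7 rises to a double bond, and C8-C4 drops to a double bond. The product `C[C:4]1=[C:8](C#N)[CH2:5][CH:9]=[CH:7][C@@H:2]1Br` holds a new six-membered carbon ring, in which C2 is a stereocentre bearing bromine and hydrogen, and C5 bears two hydrogens. The geometries come from B3LYP-D3(BJ)/def2-SVP; the barriers, electronic energies in the gas phase, count from the separated molecules. 17.9 kcal/mol at B3LYP-D3(BJ)/def2-SVP, 20.3 kcal/mol at B3LYP-D3(BJ)/def2-TZVP: this step's barrier moves by +2.4 kcal/mol between the two. In its class 377 steps are computed alike, median move +2.9 kcal/mol; eight of ten are found in the span from +2.1 kcal/mol to +4.0 kcal/mol: this step lies inside that span. For a next step of this class computed alike, add the class's median to its barrier at B3LYP-D3(BJ)/def2-SVP and allow 1.1 kcal/mol either way for the barrier at B3LYP-D3(BJ)/def2-TZVP: for eight of ten or more of the counted steps the allowance was enough. The bare distance between this step's two barriers is 2.4 kcal/mol; with the median added the sum reads 20.8 kcal/mol and misses by 0.5 kcal/mol: within the allowance. This step does not belong to the 377 steps counted.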